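Take this reaction and read the groups around its reacting atoms as drawn: `CCOC(=O)C/[C:7]([CH2:5]C(=O)OCC)=[O+:6]/[O-:2]>>CCOC(=O)C/[C:7](=[CH:5]\C(=O)OCC)[O:6][OH:2]`. What sits on C7? You find two methylene arms, each carrying an ethyl ester group, and a double bond to O6. One of those arms is C5, and it holds H5, a second hydrogen and its ester group, bound through the carbonyl carbon. O6 bears the positive formal charge and is joined to O2, which bears the negative one. As drawn, from left to right, this step is a 1,4-shift of a hydrogen from the syn alkyl group of a carbonyl oxide to its end oxygen. Which atoms are linked here? C5, C7, O6 and O2 form an unbranched chain, with H5 on the C5 end and O2 open at the other. Which bonds change? H5-C5 breaks and H5-O2 forms. C5-C7 rises to a double bond, and C7-O6 drops to a single bond. And what is new in the product? You now have a hydroperoxide group on C7, in which O2 bears the former H5, and a carbon-carbon double bond between C7 and C5. C5 bears one hydrogen and its ester group, and no formal charge remains on O6 or O2.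

Both barriers count from the reactant at its lowest located minimum, at B3LYP-D3(BJ)/def2-SVP in the gas phase, with geometries and harmonic frequencies of that level; in this class one molecule passes through the saddle point. At absolute zero the vibrations still hold energy, the zero-point energy; its change up to the saddle point corrects the electronic barrier. -2.5 kcal/mol: that is the correction of this step, whose barrier is 11.8 kcal/mol in electronic energy and 9.3 kcal/mol with zero-point energy. 52 of this class's steps give a median correction of -2.7 kcal/mol; their middle four fifths span -3.1 kcal/mol to -2.4 kcal/mol; the step told here lies inside that range. A margin of 0.4 kcal/mol around the electronic barrier less 2.7 kcal/mol took in at least four in five of these steps: keep it for a further step. Here: 11.8 kcal/mol less 2.7 kcal/mol leaves 9.1 kcal/mol, against 9.3 kcal/mol computed: 0.2 kcal/mol apart, inside the margin.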